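`Br/[CH:3]=[CH:6]/[CH:8]=[CH2:9].O=C/[CH:1]=[CH:7]/C(F)(F)F`

Start with the drawings. Both reactions use the same diene, `[CH2:9]=[CH:8]/[CH:6]=[CH:3]/Br`: bromine sits on C3 at one end, and C9 at the other end is a bare methylene. The partner is an aldehyde with the formyl group on C1 and a second group on C7: the trifluoromethyl group in `O=C/[CH:1]=[CH:7]/C(F)(F)F`, chlorine in `O=C/[CH:1]=[CH:7]/Cl`. Two bonds form, C9-C7 and C3-C1, and a ring of six carbons closes. C8-C6 rises to a double bond, while C9-C8, C6-C3 and C7-C1 each drop to a single bond. The one change therefore sits directly on an atom that gains a bond, the carbon that meets the bare end of the diene. Each transition state is endo, with the formyl group s-cis to the C7-C1 double bond and the reacting atoms in a ring of six.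

The forecaster argued that chlorine would pull electrons through the sigma bonds and push them back through its lone pairs, so that the chloro aldehyde should be activated only a little. It reasoned that the trifluoromethyl group would withdraw through the sigma bonds with no lone pairs to give back. That should lower the accepting orbital of the aldehyde and polarise C7 more strongly. The forecaster judged that the extra size of the group should cost little with C9 unsubstituted. The forecaster expected the electronic effect to outweigh the size, and it expected the trifluoromethyl member to have the lower barrier. The forecaster thought that any group on C7 would partly offset the activation, and it guessed a figure for the gap between the members.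

Unless something else is named, an energy here is an electronic energy at ωB97M-V/def2-TZVP on geometries from B3LYP-D3(BJ)/def2-SVP in the gas phase, and a barrier is counted from the separated molecules. On the order of the two members, the blind forecast that the trifluoromethyl member would have the lower barrier holds: the barrier in electronic energy above the separated molecules at ωB97M-V/def2-TZVP//B3LYP-D3(BJ)/def2-SVP in the gas phase for the chloro member, 17.2 kcal/mol, is higher than that for the trifluoromethyl member, 13.2 kcal/mol. The barrier in electronic energy above the separated molecules at ωB97M-V/def2-TZVP//B3LYP-D3(BJ)/def2-SVP in the gas phase of the chloro member lies 4.0 kcal/mol above that of the trifluoromethyl member. As for the size of that gap, the blind forecast of 2.0 kcal/mol for the gap by which the trifluoromethyl member would lie below the other, both barriers taken in electronic energy above the separated molecules at ωB97M-V/def2-TZVP//B3LYP-D3(BJ)/def2-SVP in the gas phase, came out 2.0 kcal/mol too small, which counts as a hit.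

Now the transition states. By bond order is meant the Wiberg bond order in the IAO basis, by charge the IAO charge, at B3LYP-D3(BJ)/def2-SVP. The varied group sits on C7. The bond to ask about next is C9-C7, then its partner C3-C1. At the transition state of the trifluoromethyl member, C9-C7 is further along than C3-C1, and C9-C7 is further along than C3-C1 at the transition state of the chloro member. Along the path as a whole, the transition state is early in both members. Several other measures can be set side by side: the two members are about the same in the mean share of their change in bond order that the two forming bonds have made, the charge on C9, the charge on C3, the charge on C1 and the synchronicity, all at the transition state. At C7 itself, the charge on C7 at the transition state of the trifluoromethyl member, -0.16 e, is more negative than that at the transition state of the chloro member, -0.10 e.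

The step ends at the ring products, `O=C[C@H]1[C@@H](Br)C=CC[C@@H]1C(F)(F)F` and `O=C[C@@H]1[C@H](Br)C=CC[C@H]1Cl`, and the reaction energy in electronic energy between the separate, relaxed molecules of the two sides at ωB97M-V/def2-TZVP//B3LYP-D3(BJ)/def2-SVP in the gas phase for the trifluoromethyl member, -49.0 kcal/mol, is lower than that for the chloro member, -47.4 kcal/mol. One further pair of barriers remains for the reader to weigh: the barrier in electronic energy above the separated molecules at B3LYP-D3(BJ)/def2-SVP in the gas phase for the trifluoromethyl member, 5.4 kcal/mol, is lower than that for the chloro member, 10.0 kcal/mol.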